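Exam question: how do the azide and the alkyne of this reaction join, and how high does the energy climb on the way? The reaction as drawn is `O=[N+]([O-])c1cccc([N:7]=[N+:6]=[N-:4])c1.FC(F)(F)C[C:9]#[CH:3]>>O=[N+]([O-])c1cccc(-[n:7]2[n:6][n:4][cH:3][c:9]2CC(F)(F)F)c1`.

On the left stands an azide chain of three nitrogens. N7 carries the benzene ring, N6 is the middle atom with the formal positive charge, and N4 is the terminal atom with the formal negative charge. The benzene ring also bears a nitro group, and one ring carbon lies between the carbon that holds N7 and the carbon that holds the nitro group. The partner is a terminal alkyne. C3 carries the hydrogen, and C9 carries a methylene group, which is joined in turn to a trifluoromethyl group. The drawn product holds a five-membered ring of three nitrogens and two carbons. The aryl group stays on N7 and the methylene group stays on C9, so these two substituents stand on neighbouring ring atoms, and C3 keeps its hydrogen. Two bonds form: N7-C9 and N4-C3. Each end of the azide chain is therefore joined to one alkyne carbon, and N6-N4 and C9-C3 stand in the new ring as well.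

The step drawn here, read from left to right, is a 1,3-dipolar cycloaddition of an azide to an alkyne.

The drawing says nothing on energies, so the calculation has to carry the account from here. For all that comes, the level is B3LYP-D3(BJ)/def2-SVP in the gas phase, the energies are given in electronic energy and a barrier is counted from the complex of the two partners, unless something else is named. Charges are IAO charges and bond orders are Wiberg bond orders in the IAO basis. The path runs in one stage.

Where does the transition state lie? 29% of the stretch of the path in which the bonds change lies before the transition state. The bonds to look at there are N7-C9 and N4-C3: 29% of the way along the stretch of the path in which the bonds change, the electronic energy at B3LYP-D3(BJ)/def2-SVP in the gas phase lies 20.7 kcal/mol above the complex of the two partners; N7-C9 measures 2.28 Å (bond order 0.24), N4-C3 measures 2.07 Å (0.35).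

How high is the climb to the transition state? The calculation gives a 20.7 kcal/mol barrier above the complex of the two partners, in electronic energy at B3LYP-D3(BJ)/def2-SVP in the gas phase, beside a 25.3 kcal/mol barrier above the complex of the two partners, in electronic energy at ωB97M-V/def2-TZVP//B3LYP-D3(BJ)/def2-SVP in the gas phase.

How far have the two forming bonds come at the transition state? The two forming bonds have made 23% of their change in bond order at the transition state, on average: by that measure (under 40% early, over 60% late) it is early; where it lies on the way, in per cent of the stretch, is another measure.

Next, the atoms to look at are again N7, C9, N4 and C3: 74% of the way along the stretch of the path in which the bonds change, the electronic energy at B3LYP-D3(BJ)/def2-SVP in the gas phase lies 16.2 kcal/mol below the complex of the two partners; N7-C9 measures 1.83 Å (bond order 0.81), N4-C3 measures 1.50 Å (1.08).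

At 74% of that stretch the path is not yet at its end: the energy there lies 46.7 kcal/mol above the minimum at the product end of the path. The step comes out with a -62.9 kcal/mol reaction energy between the minima at the two ends of the path, in electronic energy at B3LYP-D3(BJ)/def2-SVP in the gas phase.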